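The molecule `C=C/[CH:3]=[N+:2](\C)[CH2-:8]` has a vinyl group on C3, a methyl group on N2 and an unsubstituted end at C8. The alkyne `C[C:1]#[C:6]C(F)(F)F` carries a methyl group on C1 and a trifluoromethyl group on C6, and the alkyne `CC[C:6]#[C:1]C` carries the same methyl group on C1 and an ethyl group on C6. The reaction as drawn for the first pair is `C=C/[CH:3]=[N+:2](\C)[CH2-:8].C[C:1]#[C:6]C(F)(F)F>>C=C[C@H:3]1[N:2](C)[CH2:8][C:1](C)=[C:6]1C(F)(F)F`. Two bonds form, C3-C6 and C8-C1, and they close a five-membered ring. In the product, C1 and C6 are joined by a double bond and N2 carries single bonds to C3 and C8. The one change sits on C6, an atom that gains a bond.

From these structures the forecaster reasoned that the filled orbital of the partner bearing C3 and C8 should interact chiefly with the empty orbital of the alkyne. A dialkyl alkyne would be poorly activated, with a high empty orbital and a triple bond that should stay unpolarised. A trifluoromethyl group on C6 should bring that empty orbital down and should polarise the triple bond. The forecaster expected a better orbital match and stronger charge transfer from that polarisation. The forecaster expected the lower barrier for the trifluoromethyl member, and it guessed the size of the gap as well.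

Energies are given in electronic energy at ωB97M-V/def2-TZVP//B3LYP-D3(BJ)/def2-SVP in the gas phase and a barrier is counted from the separated molecules, unless something else is named. The blind forecast that the trifluoromethyl member would have the lower barrier holds: the barrier in electronic energy above the separated molecules at ωB97M-V/def2-TZVP//B3LYP-D3(BJ)/def2-SVP in the gas phase for the trifluoromethyl member, -2.7 kcal/mol, is lower than that for the ethyl member, 3.1 kcal/mol. In the calculation, the barrier in electronic energy above the separated molecules at ωB97M-V/def2-TZVP//B3LYP-D3(BJ)/def2-SVP in the gas phase of the ethyl member lies 5.8 kcal/mol above that of the trifluoromethyl member. As to the size of this difference, the blind forecast of 5.0 kcal/mol for the gap by which the trifluoromethyl member would lie below the other, both barriers taken in electronic energy above the separated molecules at ωB97M-V/def2-TZVP//B3LYP-D3(BJ)/def2-SVP in the gas phase, came out 0.8 kcal/mol too small, which counts as a hit.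

Bond orders are Wiberg bond orders in the IAO basis and charges are IAO charges, at B3LYP-D3(BJ)/def2-SVP. The varied group stands on C6, and C3-C6 is the new bond at that atom. In the optimised structures, C3-C6 at the transition state of the trifluoromethyl member, 2.66 Å, is longer than that bond at the transition state of the ethyl member, 2.56 Å. The other new bond, C8-C1, joins the carbon bearing the methyl group to the unsubstituted end of the partner. Here C8-C1 at the transition state of the trifluoromethyl member, 2.52 Å, is longer than that bond at the transition state of the ethyl member, 2.34 Å. Within the trifluoromethyl member, C8-C1 at the transition state of the trifluoromethyl member, 2.52 Å, is shorter than C3-C6, 2.66 Å, and C8-C1 and C3-C6 are about equally far along at the transition state of the trifluoromethyl member. Within the ethyl member, C8-C1 at the transition state of the ethyl member, 2.34 Å, is shorter than C3-C6, 2.56 Å. As for the position on the path, the transition state is early in both members.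

The step ends in the rings `C=C[C@@H]1C(C(F)(F)F)=C(C)CN1C` and `C=C[C@H]1C(CC)=C(C)CN1C`. Over the whole step, the calculation finds that the reaction energy in electronic energy between the separate, relaxed molecules of the two sides at ωB97M-V/def2-TZVP//B3LYP-D3(BJ)/def2-SVP in the gas phase for the trifluoromethyl member, -87.2 kcal/mol, is lower than that for the ethyl member, -81.8 kcal/mol.

Next come the charges on the four reacting carbons. At the two termini of the partner bearing the vinyl group, the charge on C3 at the transition state of the trifluoromethyl member, -0.13 e, and that at the transition state of the ethyl member, -0.13 e, are about the same, while the charge on C8 at the transition state of the trifluoromethyl member, -0.30 e, is more negative than that at the transition state of the ethyl member, -0.27 e. On the alkyne carbons, the charge on C6 at the transition state of the trifluoromethyl member, -0.18 e, is more negative than that at the transition state of the ethyl member, -0.10 e, and the charge on C1 at the transition state of the trifluoromethyl member, 0.00 e, is more positive than that at the transition state of the ethyl member, -0.09 e.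

Does the charge on C1 at the transition state go along with the barrier here?

In this pair the lower barrier in electronic energy above the separated molecules at ωB97M-V/def2-TZVP//B3LYP-D3(BJ)/def2-SVP in the gas phase goes with the more positive charge on C1 at the transition state.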